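The bonds to be made and broken are read from `CC(C)[N+:1](=[CH2:7])[C-:3](C#N)[C:6](CC#N)=[O:8]>>CC(C)[N:1]1[CH2:7][O:8][C:6](CC#N)=[C:3]1C#N`: C7-O8 forms, and nothing in the drawing breaks outright. The step drawn here, read from left to right, is a ring closure of an acyl azomethine ylide to a 4-oxazoline.

Take the left side of the drawing. N1 carries an isopropyl group and a formal positive charge, and it is double-bonded to the methylene carbon C7. C3 carries a formal negative charge and a cyano group, and it is bonded to N1 and to C6. C6 bears a cyanomethyl group and is double-bonded to O8. The atoms C7, N1, C3, C6 and O8 therefore make up an open chain of five atoms, with C7 and O8 at its two ends.

The right side has a five-membered ring and no formal charges. The ring runs N1, C7, O8, C6, C3, and C7-O8 closes it. In the drawing, N1-C7 drops to a single bond. C6-O8 drops to a single bond as well, and C3-C6 rises to a double bond. The isopropyl group stays on N1, the cyano group on C3 and the cyanomethyl group on C6.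

Now the path of the calculation. In what comes, unless something else is named, barriers are counted from the minimum at the reactant end of the path and given in electronic energy, in the gas phase, at B3LYP-D3(BJ)/def2-SVP. Likewise, by bond order is meant the Wiberg bond order in the IAO basis, by charge the IAO charge.

The bond to look at is C7-O8, which joins the two ends of the chain. How long is it at a point close to the start of the stretch in which the bonds change? Once 2% of the stretch of the path in which the bonds change lies behind, the electronic energy at B3LYP-D3(BJ)/def2-SVP in the gas phase has come to 5.2 kcal/mol above the minimum at the reactant end of the path; C7-O8 measures 2.40 Å (bond order 0.14).

The same two atoms, C7 and O8, are the ones to look at further along. What do their distance and the energy come to there? Once 50% of that stretch lies behind, the energy has come to 8.1 kcal/mol; C7-O8 measures 1.98 Å (bond order 0.40). The path goes on beyond the point at 50% of that stretch: the energy there is still 9.7 kcal/mol above the minimum at the product end of the path. The step has a reaction energy that comes to -1.6 kcal/mol in electronic energy between the minima at the two ends of the path at B3LYP-D3(BJ)/def2-SVP in the gas phase.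

Where does the transition state lie? The transition state is reached at 51% of the stretch of the path in which the bonds change. Judged by how far the bond changes have come, the transition state is early. The path has a single stage.

How high is the barrier to this ring closure? The calculation arrives at an 8.2 kcal/mol barrier in electronic energy above the minimum at the reactant end of the path at B3LYP-D3(BJ)/def2-SVP in the gas phase. Beside it stands a 5.8 kcal/mol barrier in electronic energy above the minimum at the reactant end of the path at ωB97M-V/def2-TZVP//B3LYP-D3(BJ)/def2-SVP in the gas phase.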